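Two bonds have to change in `c1cc[c:6]([O:7][C:4](C2CCCC2)=[S:2])cc1>>c1cc[c:6]([S:2][C:4](C2CCCC2)=[O:7])cc1`: C6-S2 forms and C6-O7 breaks. As drawn, from left to right, this step is a 1,3 shift of an aryl group from oxygen to sulfur in O-aryl thiono compounds.

C6 is a carbon of the phenyl ring, and in the reactant O7 joins it to C4. C4 carries the cyclopentyl group and is double-bonded to S2. In the drawn product, O7-C4 rises to a double bond and C4-S2 drops to a single bond. Three questions are open. How far apart do C6, O7 and S2 stand at the saddle point, how far has each bond come there, and what happens to the charges on O7 and S2?

Start with the distances. The optimised transition state has lengths of 2.29 Å for C6-S2 and 1.88 Å for C6-O7 at the transition state. The yardsticks at the two ends are C6-O7 at 1.39 Å at the reactant end of the path and C6-S2 at 1.78 Å at the product end of the path.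

Bond orders give a second measure of progress: bond orders are Wiberg bond orders in the IAO basis and charges are IAO charges, at B3LYP-D3(BJ)/def2-SVP. C6-S2 has covered 52% of the way to its product bond order at the transition state, and C6-O7 has covered 55% of the way to its product bond order. Which of the two bonds has come further? At the transition state, C6-O7 and C6-S2 are about equally far along. Where between reactant and product does the saddle point lie? This is a central transition state, and the path has a single stage.

What of the links from C4 to O7 and S2, where the drawn double bond changes place? The calculation finds a bond order of 1.49 for O7-C4 at the transition state and a bond order of 1.36 for C4-S2.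

As C6 changes partners, how do the charges on these two atoms respond? O7 has -0.27 e on O7 at the reactant end of the path, set against -0.35 e on O7 at the transition state. S2 has -0.16 e on S2 at the reactant end of the path, set against -0.06 e on S2 at the transition state.

How high is the climb to this saddle point? For the energies, unless something else is named, barriers are counted from the minimum at the reactant end of the path and given in free energy (harmonic, 1 M), in the gas phase, at ωB97X-D/def2-TZVP//B3LYP-D3(BJ)/def2-SVP. The computed step costs a barrier of 43.9 kcal/mol above the minimum at the reactant end of the path, in free energy (harmonic, 1 M) at ωB97X-D/def2-TZVP//B3LYP-D3(BJ)/def2-SVP in the gas phase.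

Where does the step end? The path ends with a -10.7 kcal/mol reaction energy between the minima at the two ends of the path, in free energy (harmonic, 1 M) at ωB97X-D/def2-TZVP//B3LYP-D3(BJ)/def2-SVP in the gas phase.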